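`C[C:7](C)=[S+:9][O-:6].C[C:1]#[C:5]C1CCC1`

Two methyl groups sit on the carbon C7 of `C[C:7](C)=[S+:9][O-:6]`. Next to C7 stands S9, joined to it by a double bond and drawn with a formal positive charge. On S9 sits O6, which bears no substituent and is drawn with a formal negative charge. The other molecule, `C[C:1]#[C:5]C1CCC1`, is an alkyne with a carbon group on each end of its triple bond: C1 bears a methyl group, and C5 bears a cyclobutyl group, a ring of four carbons.

What can these two molecules make? C7 and O6 are the two ends of the chain C7, S9, O6, and C1 and C5 are the two ends of the triple bond. If each end of the chain meets an end of the triple bond, a ring of five atoms closes, and there are two ways to pair the ends.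

Path 2 is drawn as `C[C:7](C)=[S+:9][O-:6].C[C:1]#[C:5]C1CCC1>>C[C:7]1(C)[S:9][O:6][C:1](C)=[C:5]1C1CCC1`. In it the new bond C7-C5 forms and the new bond O6-C1 forms. Path 1 is drawn as `C[C:7](C)=[S+:9][O-:6].C[C:1]#[C:5]C1CCC1>>C[C:7]1(C)[S:9][O:6][C:5](C2CCC2)=[C:1]1C`. Here the new bond C7-C1 forms and the new bond O6-C5 forms. The two drawings share the rest: C7-S9 drops to a single bond, and C1-C5 goes from the triple bond of the alkyne to the double bond of the ring. The two products differ in one placement. On path 2 the cyclobutyl group stands on the ring carbon bonded to C7 and the methyl group on the ring carbon bonded to O6, and on path 1 these two groups swap places.

Which pairing should be favoured, judging from the structures alone? The forecaster reasoned that a methyl group and a cyclobutyl group would leave only a weak electronic difference between C1 and C5. It thought that the two methyl groups would make C7 the demanding end of the chain and O6 the small end. The forecaster expected that C7 would seek out C1 with its single methyl group and that O6 would take C5. It argued that path 2 would press the cyclobutyl group against the two methyl groups on C7. The forecaster expected that path 1 would have the lower barrier.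

Barriers are counted from the separated molecules; unless something else is named they are given in electronic energy, in the gas phase, at ωB97M-V/def2-TZVP//B3LYP-D3(BJ)/def2-SVP. The blind forecast that path 1 would have the lower barrier does not hold: the barrier in electronic energy above the separated molecules at ωB97M-V/def2-TZVP//B3LYP-D3(BJ)/def2-SVP in the gas phase on path 1, 24.7 kcal/mol, and that on path 2, 24.5 kcal/mol, are about the same.

How far has each path travelled when it reaches its transition state? At each one the reacting atoms form a ring of five atoms, and the two new bonds of each path are the ones to watch. The charges are IAO charges and the bond orders are of Wiberg's kind, in the IAO basis, at B3LYP-D3(BJ)/def2-SVP. The transition state is early in both paths. C7-C1 has made 35% of its change in bond order at the transition state of path 1, and O6-C5 has made 27% of its change in bond order. Path 2 has its own pair of new bonds: C7-C5 has made 34% of its change in bond order at the transition state of path 2, and O6-C1 has made 27% of its change in bond order.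

With both transition states in view, the barrier in electronic energy above the separated molecules at ωB97M-V/def2-TZVP//B3LYP-D3(BJ)/def2-SVP in the gas phase of path 2 and that of path 1 lie 0.2 kcal/mol apart, which counts as about the same. Path 2 and path 1 lie too close to name a winner.

What do the atoms carry at these two transition states? The two paths are about the same in the charge on C7 and the charge on O6, all at the transition state. The alkyne carbons remain, and C1 and C5 swap roles between the paths. Path 1 joins C1 to C7 and C5 to O6, and path 2 joins C5 to C7 and C1 to O6. Path 1 shows C1 with a charge of -0.10 e at the transition state of path 1 and C5 with a charge of 0.04 e. Path 2 shows C5 with a charge of -0.12 e at the transition state of path 2 and C1 with a charge of 0.04 e.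

How do the two finished rings compare? The reaction energy in electronic energy between the separate, relaxed molecules of the two sides at ωB97M-V/def2-TZVP//B3LYP-D3(BJ)/def2-SVP in the gas phase on path 1, -46.7 kcal/mol, is lower than that on path 2, -44.4 kcal/mol.

A second pair of barriers belongs here: the barrier in electronic energy above the separated molecules at B3LYP-D3(BJ)/def2-SVP in the gas phase on path 1, 14.8 kcal/mol, and that on path 2, 14.9 kcal/mol, are about the same.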